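Seeing `C1CN(c2ccccc2)CCN1[C@H]1CC[N:9](C[C@@H]1O)CC.C([CH2:5][Br:2])=C>>C=C[CH2:5][N@@+:9]1(CC)CC[C@H](N2CCN(c3ccccc3)CC2)[C@@H](O)C1.[Br-:2]`, the forecaster thought of two neutral partners that would become a charge-separated pair. As drawn, the step is a displacement of halide from an alkyl halide by a tertiary amine.

The substrate is `c1cccc(N2CCN(CC2)[C@@H]2[C@H](C[N:9](CC)CC2)O)c1`, and the allyl bromide is `C=C[CH2:5][Br:2]`. N9 is the ring nitrogen that carries the ethyl group. C5 is the methylene carbon of the allyl bromide, bonded to Br2 on one side and to the vinyl group on the other. N9-C5 forms and C5-Br2 breaks. The product keeps the ethyl group on N9 and has the allyl group there as well, so N9 carries a formal positive charge, and Br2 leaves as bromide.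

The forecaster reasoned that the separating charges would have no outside help, and it argued that this would raise the barrier. The vinyl group next to C5 should lower the barrier by stabilising the electron-poor carbon at the saddle point. The forecaster expected bromide to be a good leaving group and N9 to be a strong nucleophile, and both would ease the step. The groups around N9 might make the approach of the allyl carbon harder. The hydroxyl group could bind the bromine or the nitrogen in the reactants and would then raise the barrier slightly. The remote phenylpiperazine unit should add a small stabilisation of the charge-separated structure. The forecaster weighed these effects against each other and concluded with one figure for the barrier.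

The forecaster reasoned that considerable charge separation would be needed at the transition state. It expected C5-Br2 to be clearly stretched there. It expected N9-C5 to be longer than a finished ammonium bond but well developed.

Both energies and geometries were produced by the neural network potential OrbMol v2. The zero is the complex of both partners, with gas-phase electronic energy, save where noted. For this step the calculation returns a barrier that comes to 25.5 kcal/mol. The blind forecast of 16.0 kcal/mol for the barrier lay 9.5 kcal/mol too low. The path was followed from a single initial conformer.

GFN2-xTB gave both the charges and the Wiberg bond orders. Between the two partners, the substrate has given up charge at the saddle point, and the allyl bromide has taken up charge at the saddle point. Around C5, the three reacting atoms make an angle N9-C5-Br2 of 162° at the transition state. The two changing bonds carry a bond order of 0.34 for N9-C5 at the saddle and a bond order of 0.45 for C5-Br2.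

The carbon-bromine bond comes next. The reactant has C5-Br2 at 1.96 Å at the path's start, and the saddle point has C5-Br2 of length 2.57 Å at the transition state. The forecast of 2.50 Å for C5-Br2 ended up 0.07 Å too short. On the new bond, the product has an N9-C5 distance of 1.53 Å at the product end of the path, and the saddle point has an N9-C5 distance of 1.99 Å at the saddle point. The forecast of 2.10 Å for N9-C5 turned out 0.11 Å too long. The potential approximates ωB97M-V with def2-TZVPD.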